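What the forecaster could see was the drawn reaction, `C=[CH:6][C:2](C)(C)[C:3](=O)[OH:1]>>C[C:2](C)=[C:3]=O.C=[CH:6][OH:1]`, the list of bonds that change, and the kind of number that was asked for. What it could not see was any number of the calculation. The drawing itself says this much. In the reactant `C=[CH:6][C:2](C)(C)[C:3](=O)[OH:1]`, the quaternary carbon C2 carries two methyl groups, the vinyl carbon C6 and the carboxyl carbon C3, and C3 carries the hydroxyl oxygen O1. In the products, `C[C:2](C)=[C:3]=O` and `C=[CH:6][OH:1]`, O1 sits on C6. C6-O1 forms, C2-C6 breaks, C3-O1 breaks, and C2-C3 rises to a double bond. The reacting atoms C2, C3, O1 and C6 make a ring of four atoms at the transition state.

The forecaster reasoned that breaking two sigma bonds inside so tight a ring should be costly. It thought that C6 would have to accept oxygen while releasing carbon. Three things were expected to ease the cost: the vinyl pi system could take up some of the incoming oxygen lone pair, C3 could develop acylium-like character as the hydroxyl group departs, and the two methyl groups on C2 should stabilise the emerging double bond of the ketene. On the geometry, the forecaster argued that the ring would keep the distances short. C2-C6 was expected to be considerably stretched from its single-bond length. C6-O1 was expected to be partly formed, beyond its length in the enol but clearly bonding. The forecaster assumed a strongly endothermic step and concluded that the transition state should be late.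

Bond orders (Wiberg, IAO basis) and IAO charges are ours, at B3LYP-D3(BJ)/def2-SVP on the geometries of the RGD1 data set. The saddle point and the energies are that set's own: electronic energies at B3LYP-D3/TZVP in the gas phase, each side as the set optimised it, each molecule on its own. The set assigned the saddle point to this reaction with a trained classifier, and it reports no path followed from it at a DFT level.

The geometry of the saddle point comes before the energies. For the forming bond, the optimised structure has C6-O1 measuring 1.62 Å at the transition state. On that distance, the forecast of 1.75 Å for C6-O1 was 0.13 Å too long, which counts as a hit. The breaking carbon-carbon bond appears as C2-C6 measuring 1.65 Å. The forecast of 1.95 Å for C2-C6 was 0.30 Å too long. The third changing bond of the ring is found as C3-O1 measuring 2.01 Å.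

The bond orders describe the same picture in another currency. Among the two breaking bonds, the bond order of C2-C6 at the transition state, 0.78, is larger than that of C3-O1, 0.30. The forming bond enters as C6-O1 with a bond order of 0.63 at the transition state, and the bond that becomes the ketene double bond as C2-C3 with a bond order of 1.11. Expressed as shares of each bond's change between reactant and product, C3-O1 stands at 73% of its change in bond order, C6-O1 stands at 59% of its change in bond order, and C2-C6 stands at 21% of its change in bond order. Two pairwise statements can be made about this one picture: at the transition state, C6-O1 is further along than C2-C6, and at the transition state, C3-O1 is further along than C2-C6. The spread among the shares is condensed in a synchronicity of 0.71 at the transition state. As for the whole ring, the three forming and breaking bonds have made 51% of their change in bond order on average at the transition state. Regarding where the saddle point stands between the two sides, the blind forecast that the transition state would be late does not hold: the saddle point is central.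

The energies remain. Between the reactant and the two products the data set has a reaction energy that comes to 42.0 kcal/mol. For the back reaction it has a reverse barrier above the separate products that comes to 50.0 kcal/mol. In the forward direction the saddle point corresponds to a barrier of 92.1 kcal/mol above the reactant. The blind forecast of 88.0 kcal/mol for the barrier was 4.1 kcal/mol too low.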